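Start with what you can read off the drawing: `C[C@@H:9]1[CH:3]=[C:1](c2ncco2)[CH2:7][C:2](=O)[O:6]1>>C/[CH:9]=[CH:3]\[C:1](c1ncco1)=[CH2:7].O=[C:2]=[O:6]`. The step drawn here, read from left to right, is a retro-hetero-Diels-Alder loss of carbon dioxide from a 3,6-dihydro-2-pyranone to a diene.

What sits on the reacting atoms? C9 is a stereocentre: it carries a methyl group and one hydrogen, and it is bound to the ring oxygen O6. C2 is the carbonyl carbon, bound to O6 and to the methylene carbon C7. C1 carries an oxazole ring, joined through the carbon between that ring's nitrogen and oxygen, and it stands in a double bond to C3, which holds one hydrogen. The ring of the reactant has six members. Which bonds change? C7-C2 breaks and C9-O6 breaks. C2 comes off with O6 and the carbonyl oxygen as carbon dioxide, and O6-C2 rises to a double bond. In the diene, C1-C3 drops to a single bond, while C3-C9 and C7-C1 each rise to a double bond. What stands at the ends of the diene? C7 is a methylene end, and C9 holds the methyl group, drawn cis to C1 across the new double bond.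

Barriers are told in electronic energy, at B3LYP-D3(BJ)/def2-SVP; no structure was relaxed in a solvent model: each such model acts on the gas-phase geometries as they are; every barrier is taken from the reactant at its lowest located minimum. The barrier of this step is 39.3 kcal/mol in a conductor-like polarizable continuum model of acetonitrile, 40.1 kcal/mol in the SMD (solvation model based on density) continuum model of acetonitrile: a change of +0.8 kcal/mol. With 493 steps of this class counted, the shifts centre on a median of +0.7 kcal/mol, with eight of ten inside +0.3 kcal/mol to +1.1 kcal/mol; this step belongs to those counted and lies within that span. Should a further step of the class come up, the estimate of the barrier in the SMD model of acetonitrile is the value in the conductor-like model of acetonitrile plus 0.7 kcal/mol; the margin on that is 0.4 kcal/mol, the farthest that the span runs from its median; no error of a continuum model is in that margin, only the spread of the shift; with 0.4 kcal/mol of margin on 0.7 kcal/mol, eight cases of ten share the sign of the shift, while its size runs from +0.3 kcal/mol to +1.1 kcal/mol. On the present step 39.3 kcal/mol plus 0.7 kcal/mol comes out at 40.0 kcal/mol, while the SMD model of acetonitrile gives 40.1 kcal/mol; the gap, 0.1 kcal/mol, lies inside the margin; the barrier in the conductor-like model of acetonitrile, left as it is, lies 0.8 kcal/mol from the value computed in the SMD model of acetonitrile. On the same geometries the more reliable ωB97M-V/def2-TZVP puts this step's gas-phase barrier 7.6 kcal/mol higher than B3LYP-D3(BJ)/def2-SVP does.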